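The question: how long is the forming bond at the transition state of `c1ccc(cc1)C(=O)N[CH:2][C@@H](SCc1ccccc1)C.N#C[CH:9]=[CH2:7]>>c1ccc(CS[C@@H](C)[C@H:2]([CH2:7][CH:9]C#N)NC(=O)c2ccccc2)cc1`, and what is the barrier?

In the substrate, C2 is the radical carbon: it bears the benzamide nitrogen and a hydrogen, and its neighbour bears a methyl group and the benzylthio group. In the acrylonitrile, C7 is the methylene end of the double bond and C9 bears the cyano group. C2-C7 forms, C7-C9 becomes a single bond, and in the product C9 is the radical carbon. The change drawn is an attack of a carbon radical on an alkene bearing an acceptor group.

From these structures the forecaster reasoned that the nitrogen lone pair would donate into the singly occupied orbital at C2. The forecaster thought the amide carbonyl would temper this donation, and it judged the radical clearly nucleophilic. Polar charge transfer from the radical to the alkene should stabilise the transition state. The forecaster judged attack at the terminus favourable, and it expected the exchange of a pi bond for a carbon-carbon sigma bond to be strongly exothermic. These features should give an early transition state with a long forming bond. Against this, C2 would have to give up part of its delocalisation into nitrogen as it pyramidalised. Tightening the floppy partners at the saddle point should cost some further free energy.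

How long are the two bonds at the saddle point? The calculation gives C2-C7 measuring 2.25 Å at the saddle and C7-C9 measuring 1.36 Å at the saddle. The guess of 2.31 Å for C2-C7 came out 0.06 Å too long. For comparison, the optimised structures have C7-C9 at 1.33 Å at the reactant end and C7-C9 measuring 1.49 Å at the path's product end, beside C2-C7 of length 1.54 Å at the product end of the path.

How high is the barrier? Numbers mean gas-phase free energy (Grimme's treatment of low modes, 1 atm and 298 K), counted from the partners' complex. The source of the energies and geometries is OrbMol v2 (a neural network potential). This step has a barrier of 9.9 kcal/mol. The blind forecast of 8.0 kcal/mol for the barrier ended up 1.9 kcal/mol too low. On the product side stands a reaction energy that comes to -16.3 kcal/mol between the minima at either end. Just one starting arrangement and conformer of the partners was followed. The potential mimics ωB97M-V/def2-TZVPD.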